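For the step `CO[c:1]1[cH:3][cH:6]c(=O)o[cH:9]1.CO[C:8]#[C:5]C>>CO[C:1]1=[CH:3][C@@H:6]2C(=O)O[C@H:9]1[C:5](C)=[C:8]2OC`, how high is the barrier, how long are the two forming bonds at the transition state, and what does that transition state look like?

The forecaster pictured the lactone ring as a four-carbon diene running through C9, C1, C3 and C6, with the alkyne as its two-carbon partner. The step drawn here, read from left to right, is a Diels-Alder reaction of a 2-pyrone with an alkyne. Partner A is `CO[c:1]1[cH:3][cH:6]c(=O)o[cH:9]1`, which bears C1, C3, C6 and C9, and partner B is `C[C:5]#[C:8]OC`, which bears C5 and C8. Partner A carries a methoxy group on C1, C9 stands beside the ring oxygen, and C6 is bonded to the carbonyl carbon. Partner B carries a methoxy group on C8 and a methyl group on C5. Two bonds form, C6-C8 and C9-C5. As drawn in the product, C3-C1 is a double bond, C6-C3 and C1-C9 are single bonds, and C8-C5 is a double bond.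

The forecaster reasoned that the lactone carbonyl would pull density out of the ring and that the oxygen on the alkyne would push density onto C5. The forecaster judged C9 to be the most electrophilic end of the diene. The forecaster expected a strongly unequal transition state because the two ends differed so much, with C9-C5 short and C6-C8 still long. The forecaster pictured the short bond as partly formed and the long one as barely begun. The forecaster concluded that the transition state would be central, with the ring midway between the diene and the bicyclic product. For the barrier, the forecaster argued that an alkyne would be a poorer partner than an alkene and that the diene would have to give up some delocalization. The work of organizing the two partners from their complex was thought to add to that cost.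

The calculation's account begins with the orbitals of the two separate partners. Partner A has the HOMO of partner A at -6.1 eV at B3LYP-D3(BJ)/def2-SVP and the LUMO of partner A at -1.9 eV at B3LYP-D3(BJ)/def2-SVP. Partner B has the HOMO of partner B at -6.2 eV at B3LYP-D3(BJ)/def2-SVP and the LUMO of partner B at 1.5 eV at B3LYP-D3(BJ)/def2-SVP. The gap from the HOMO of partner B to the LUMO of partner A at B3LYP-D3(BJ)/def2-SVP, 4.2 eV, is smaller than the gap from the HOMO of partner A to the LUMO of partner B at B3LYP-D3(BJ)/def2-SVP, 7.5 eV.

For the energies that come next, the level is ωB97M-V/def2-TZVP//B3LYP-D3(BJ)/def2-SVP in the gas phase and the energies are given in free energy (low modes after Grimme, 1 atm), unless something else is named; a barrier is counted from the complex of the two partners. The cost of reaching the saddle point divides into the distortion of each partner and the interaction between them. The 18.4 kcal/mol of electronic energy to distort partner A, the 14.9 kcal/mol of electronic energy to distort partner B and the electronic interaction energy of -15.0 kcal/mol between them add up to the barrier of 18.3 kcal/mol in electronic energy above the separated molecules at B3LYP-D3(BJ)/def2-SVP in the gas phase. The barrier asked for in the question is a barrier of 27.7 kcal/mol in free energy (low modes after Grimme, 1 atm) above the complex of the two partners at ωB97M-V/def2-TZVP//B3LYP-D3(BJ)/def2-SVP in the gas phase. The blind forecast of 26.0 kcal/mol for the barrier in free energy (low modes after Grimme, 1 atm) above the complex of the two partners at ωB97M-V/def2-TZVP//B3LYP-D3(BJ)/def2-SVP in the gas phase was 1.7 kcal/mol too low, which counts as a hit. For the whole step, the calculation reports a -41.7 kcal/mol reaction energy in free energy (low modes after Grimme, 1 atm) between the minima at the two ends of the path at ωB97M-V/def2-TZVP//B3LYP-D3(BJ)/def2-SVP in the gas phase.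

The geometry of the saddle point is the remaining part of the question. As to the course of the path, along the path the bonds change in one stage. The saddle point has a single imaginary frequency of 450i cm-1. C6-C8 makes up 41% of the stretching of the two forming bonds in the imaginary mode, and C9-C5 makes up 59% of the stretching of the two forming bonds in the imaginary mode. The optimised structure has C6-C8 at 2.36 Å at the transition state. The forecast of 2.65 Å for C6-C8 was 0.29 Å too long. The same structure has C9-C5 at 2.22 Å. The forecast of 2.15 Å for C9-C5 was 0.07 Å too short, which counts as a hit. The two new bonds settle as C6-C8 at 1.53 Å at the product end of the path and C9-C5 at 1.53 Å.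

The look of the transition state needs one more measure: by bond order is meant the Wiberg bond order in the IAO basis, at B3LYP-D3(BJ)/def2-SVP. The two forming bonds carry a bond order of 0.24 for C6-C8 at the transition state and a bond order of 0.32 for C9-C5. Within the ring of partner A, the calculation finds a bond order of 1.36 for C3-C1, a bond order of 1.44 for C6-C3 and a bond order of 1.32 for C1-C9. The two alkyne carbons of partner B share a bond order of 2.32 for C8-C5. C6-C8 stands at 25% of its change in bond order, and C9-C5 stands at 33% of its change in bond order. The two forming bonds have made 29% of their change in bond order on average. The blind forecast that the transition state would be central does not hold: the saddle point is early.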